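`CC[C:2]1=[C:9](Cl)[C:6](=[O:5])[C:1](=[O:10])[O:7]1>>CC[C:2]([C:9](Cl)=[C:6]=[O:5])=[O:7].[C-:1]#[O+:10]`

`Fc1ccc([C:2]2=[C:9](Cl)[C:6](=[O:5])[C:1](=[O:10])[O:7]2)cc1>>[O+:10]#[C-:1].Fc1ccc([C:2](=[O:7])[C:9](Cl)=[C:6]=[O:5])cc1`

Taken from left to right as drawn, the one reaction is a loss of carbon monoxide from a furan-2,3-dione to an alpha-oxoketene and so is the other.

The ethyl member and the 4-fluorophenyl member share one core. The left-hand side of each holds a single molecule: a five-membered ring of four carbons and one oxygen, with two neighbouring carbonyl groups and a carbon-carbon double bond that carries a chlorine. The right-hand side of each holds two molecules: carbon monoxide and an open-chain alpha-oxoketene.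

The ring runs O7, C1, C6, C9, C2 and back to O7. C1 carries O10, C6 carries O5 and C9 carries the chlorine. Two bonds are gone on the right-hand side: O7-C1 breaks and C1-C6 breaks. C1 and O10 make up the carbon monoxide, and C1-O10 rises to a triple bond. O7-C2 rises to a double bond, which makes C2 a ketone carbon. C9-C2 drops to a single bond. C6-C9 rises to a double bond, and the ketene unit runs through C9, C6 and O5. No bond appears between atoms that were unconnected on the left-hand side.

The one group that is changed sits on C2 on both sides: an ethyl group in the ethyl member, a phenyl ring with fluorine at the para position in the 4-fluorophenyl member. C2 is itself an atom whose bonds change, through O7-C2 and C9-C2, and it stands next to O7, one end of the broken O7-C1. The fluorine atom stands further off, across the phenyl ring.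

Neither the level nor the medium changes: each number is a reaction energy at B3LYP-D3(BJ)/def2-SVP in the gas phase; one definition serves both members: right-hand side less left-hand side, taken between the separate, relaxed molecules of the two sides; lower means further towards the negative; at 1.0 kcal/mol or less apart, two reaction energies are too close to call; reactants and products keep the structures optimised at B3LYP-D3(BJ)/def2-SVP, where their harmonic frequencies are computed as well; the zero-point-corrected energy of a molecule is its electronic energy together with what its harmonic vibrations hold at absolute zero.

The ethyl member's reaction energy in electronic energy amounts to 24.9 kcal/mol, the 4-fluorophenyl member's to 29.0 kcal/mol: the ethyl member is lower in reaction energy by 4.1 kcal/mol.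

In the zero-point-corrected energy the reaction energy of the ethyl member is 20.5 kcal/mol and that of the 4-fluorophenyl member 24.8 kcal/mol: the ethyl member is lower in reaction energy by 4.3 kcal/mol.

On paper, the 4-fluorophenyl member's reaction forwards and the ethyl member's backwards add up to an exchange, whose energy is the 4-fluorophenyl member's reaction energy less the ethyl member's.

From electronic energy to the zero-point-corrected energy, -4.4 kcal/mol is the shift of the ethyl member's reaction energy and -4.2 kcal/mol that of the 4-fluorophenyl member's; the difference was +4.1 kcal/mol and becomes +4.3 kcal/mol: a change of 0.2 kcal/mol.

For this class the count runs over 341 pairs, which draw on 235 reactions: the median sizes are 4.3 kcal/mol for the shift of a reaction energy and 0.1 kcal/mol for the change of a difference; in eight pairs out of ten the change stays at 0.2 kcal/mol or less; of 196 pairs with a lower member in electronic energy, that member is still the lower in the zero-point-corrected energy in 193, the other one in none, and the call is too close in 3; this pair is part of that count.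

Looking ahead to the next pair of this class, no correction is applied: the difference in electronic energy is taken over in the zero-point-corrected energy, and eight times out of ten that misses by 0.2 kcal/mol or less; of the 196 ranked pairs the ranking survives in 193; the 0.1 kcal/mol of a difference compares with 4.3 kcal/mol for a reaction energy on its own: at least double; the accuracy of the harmonic treatment is not what these counts test.

This pair: a change of 0.2 kcal/mol in the difference, within the 0.2 kcal/mol that covers eight pairs in ten; the ethyl member stays the lower member, in electronic energy and in the zero-point-corrected energy.

How often such an estimate holds was counted on some computed cases of the class; for further cases it may hold less often.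

On the same geometries the more reliable ωB97M-V/def2-TZVP gives electronic reaction energies of +18.3 kcal/mol for the ethyl member and +20.5 kcal/mol for the 4-fluorophenyl member.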